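We write both molecules on the board and read off what sits where. On the left stands `CC[CH:8]=[N+:9]=[N-:1]`, a diazo compound. Its carbon end, C8, carries an ethyl group and one hydrogen. Next to C8 comes N9, the central nitrogen with the formal positive charge, and N1 stands at the end of the chain with the formal negative charge. On the right stands `C[C:6]1=[C:5](C)C(=O)OC1=O`, a cyclic anhydride with five ring atoms. Its double bond runs between C6 and C5. Each of these two carbons bears one methyl group and one ring carbonyl group, and neither bears a hydrogen.

Which atoms can meet? We pair the two ends of the diazo chain with the two carbons of the double bond. Two bonds form, C8-C6 and N1-C5, and the reacting atoms make a ring of five atoms at the transition state. C8-N9 drops to a single bond, and C6-C5 drops to a single bond as well. Written out for path 2, the change is `CC[CH:8]=[N+:9]=[N-:1].C[C:6]1=[C:5](C)C(=O)OC1=O>>CC[C@H:8]1[N:9]=[N:1][C@@:5]2(C)C(=O)OC(=O)[C@@:6]12C`. The anhydride ring keeps its two carbonyl groups and its ring oxygen, and the new ring shares C5 and C6 with it.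

Where, then, is the fork? Both paths make the same two bonds, and C5 and C6 are drawn with the same configuration in both products. In each product C8 carries four different neighbours: the ethyl group, hydrogen, N9 and C6. Path 2 leads to `CC[C@H:8]1[N:9]=[N:1][C@@:5]2(C)C(=O)OC(=O)[C@@:6]12C`, and path 1 leads to `CC[C@@H:8]1[N:9]=[N:1][C@@:5]2(C)C(=O)OC(=O)[C@@:6]12C`. The two drawings differ in the configuration at C8 alone.

What would one expect from the structures alone? The forecaster pictured the two methyl groups on one side of the new ring and the anhydride ring on the other. The forecaster reasoned that path 1 would place the ethyl group on the side of the methyl groups, away from the anhydride ring. The forecaster reasoned that path 2 would stack the ethyl group over the anhydride ring and its carbonyl group. It thought that an ethyl group would take up more room than a methyl group. It argued that the anhydride carbonyl and its oxygen would stand close to the ethyl group in the stacked arrangement. The forecaster expected some attraction toward the anhydride in that arrangement, and it judged that the penalty should outweigh this attraction. The forecaster expected that path 1 would have the lower barrier by a definite gap.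

Now the energies. The level is ωB97M-V/def2-TZVP//B3LYP-D3(BJ)/def2-SVP in the gas phase and the energies are given in electronic energy, unless something else is named; a barrier is counted from the separated molecules. The blind forecast that path 1 would have the lower barrier does not hold: the barrier in electronic energy above the separated molecules at ωB97M-V/def2-TZVP//B3LYP-D3(BJ)/def2-SVP in the gas phase on path 1, 9.9 kcal/mol, is higher than that on path 2, 8.7 kcal/mol. As for the width of the separation, the blind forecast of 1.5 kcal/mol for the gap by which path 1 would lie below the other, both barriers taken in electronic energy above the separated molecules at ωB97M-V/def2-TZVP//B3LYP-D3(BJ)/def2-SVP in the gas phase, came out 2.7 kcal/mol too large.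

Setting the two paths side by side, path 2 is favoured over path 1, of the paths computed. We put the gap beside it: the barrier in electronic energy above the separated molecules at ωB97M-V/def2-TZVP//B3LYP-D3(BJ)/def2-SVP in the gas phase of path 1 lies 1.2 kcal/mol above that of path 2.

Next we go to the two transition states and their forming bonds. Bond orders are Wiberg bond orders in the IAO basis, at B3LYP-D3(BJ)/def2-SVP. Laid next to each other on the board, the two paths are about the same in the C8-C6 distance, the N1-C5 distance, the share of its change in bond order that C8-C6 has made and the share of its change in bond order that N1-C5 has made, all at the transition state. As for where the saddle points lie between the two sides of the reaction, the transition state is early in both paths.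

We turn to the two products. The reaction energy in electronic energy between the separate, relaxed molecules of the two sides at ωB97M-V/def2-TZVP//B3LYP-D3(BJ)/def2-SVP in the gas phase on path 2, -32.8 kcal/mol, and that on path 1, -32.7 kcal/mol, are about the same.

One more look, at the method behind the geometries: the barrier in electronic energy above the separated molecules at B3LYP-D3(BJ)/def2-SVP in the gas phase on path 1, 6.3 kcal/mol, is higher than that on path 2, 4.8 kcal/mol.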